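The forecaster thought straight away of the carbonyl carbon in this drawing: `C[C@H:6]1[CH:7]=[C:1](c2ccncc2)[CH2:5][C:4]1=[O:9]>>C/[CH:6]=[CH:7]\[C:1](c1ccncc1)=[CH2:5].[C-:4]#[O+:9]`. As drawn, from left to right, this step is a cheletropic loss of carbon monoxide from a cyclic ketone to a diene.

I read the drawing myself before I go on. The ketone has a five-membered ring. Its ring atoms are C4, C5, C1, C7 and C6. C4 carries O9 as its carbonyl oxygen. C6 bears a methyl group. C5 is a methylene. C1 bears the pyridine ring. C7 and C1 share the drawn ring double bond. Now the changes. C6-C4 breaks. C5-C4 breaks. So two bonds break and none forms. C6-C7 rises to a double bond. C1-C5 rises to a double bond. C7-C1 drops to a single bond. C4-O9 rises to a triple bond, and C4 leaves with O9 as carbon monoxide. That settles the drawing.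

Next comes the forecaster's chain of thought, one link at a time. The forecaster reasoned that two sigma bonds would have to loosen at once. It thought this would be the main cost of the climb. The forecaster expected conjugation of the aryl group in the product to pull the barrier down somewhat. The forecaster concluded that the barrier would sit at a definite height on those grounds alone, with nothing else to weigh.

The two breaking bonds were a separate question. The forecaster reasoned that they would stretch unequally. It expected the methyl group on C6 to favour partial allylic character at that secondary center. It thought the aryl group would help little at the methylene end, C5. C6-C4 should therefore be the longer bond at the transition state, and C5-C4 should lag behind it.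

Then came the look of the saddle point. The forecaster reasoned that both ring bonds would be well extended there, and it thought the carbonyl fragment would not yet be linear. It expected the step to be only mildly uphill. The forecaster concluded that the transition state would be central.

Now the calculation. I commit to an order: lengths, then bond orders, then charges, then energy.

I start on the methyl side. The optimised reactant has C6-C4 at 1.54 Å at the reactant end of the path. The saddle point has C6-C4 at 2.14 Å at the transition state. The forecast of 2.25 Å for C6-C4 was 0.11 Å too long, which counts as a hit.

I move to the methylene side. The optimised reactant has C5-C4 at 1.53 Å at the reactant end of the path. The saddle point has C5-C4 at 2.17 Å at the transition state. The forecast of 2.10 Å for C5-C4 was 0.07 Å too short, which counts as a hit. C6-C4 at the transition state, 2.14 Å, and C5-C4, 2.17 Å, are about the same.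

Lengths are done, so I turn to bond orders. Charges are IAO charges and bond orders are Wiberg bond orders in the IAO basis, at B3LYP-D3(BJ)/def2-SVP. How far have the ring bonds come? The saddle point has C6-C4 with a bond order of 0.38 at the transition state and C5-C4 with a bond order of 0.38. The four-carbon chain has C6-C7 with a bond order of 1.40, C1-C5 with a bond order of 1.39 and C7-C1 with a bond order of 1.38. The departing fragment has C4-O9 with a bond order of 2.26. C6-C4 has made 60% of its change in bond order. C5-C4 has made 61% of its change in bond order. On average the two breaking bonds stand at 61% of their change in bond order. At the transition state, C5-C4 and C6-C4 are about equally far along. The structure carries a synchronicity of 1.00 at the transition state. Along the path C5-C4 and C6-C4 change together. The path runs in one stage. The blind forecast that the transition state would be central does not hold: the saddle point is late.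

Charges next, on the three atoms at the breaking bonds. The reactant end has -0.15 e on C6 at the reactant end of the path, -0.31 e on C5 and 0.39 e on C4. The saddle point has -0.10 e on C6 at the transition state, -0.28 e on C5 and 0.20 e on C4.

Energy comes last. Energies are given in electronic energy with zero-point energy at ωB97M-V/def2-TZVP//B3LYP-D3(BJ)/def2-SVP in the gas phase, unless something else is named, and a barrier is counted from the minimum at the reactant end of the path. For the whole step the calculation has a reaction energy of 23.0 kcal/mol in electronic energy with zero-point energy between the minima at the two ends of the path at ωB97M-V/def2-TZVP//B3LYP-D3(BJ)/def2-SVP in the gas phase. At this level, the step is further uphill than the forecaster expected. How high is the climb? Keeping the structures of the saddle point and of the minima on both sides as B3LYP-D3(BJ)/def2-SVP gave them, the barrier in electronic energy with zero-point energy above the minimum at the reactant end of the path in the gas phase is 55.2 kcal/mol at B3LYP-D3(BJ)/def2-SVP, 55.5 kcal/mol at M06-2X/def2-TZVP, 60.1 kcal/mol at ωB97X-D/6-311+G(d,p), 64.0 kcal/mol at ωB97X-D/def2-SVP and 57.7 kcal/mol at ωB97M-V/def2-TZVP. The blind forecast of 47.0 kcal/mol for the barrier in electronic energy with zero-point energy above the minimum at the reactant end of the path at ωB97M-V/def2-TZVP//B3LYP-D3(BJ)/def2-SVP in the gas phase was 10.7 kcal/mol too low.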